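Start with the drawing: `F/[CH:4]=[CH:8]/[CH:6]=[CH2:3].COC(OC)[CH:1]=[O:2]>>COC(OC)[C@@H:1]1[C@@H:4](F)[CH:8]=[CH:6][CH2:3][O:2]1`. The fluorine sits on C4, at one end of the diene, and C3 at the other end is a bare methylene end. C8 and C6, the two inner carbons, carry only hydrogen. On the other partner C1 is the aldehyde carbon, it carries the dimethoxymethyl group, and O2 is its carbonyl oxygen. So C4 and C1 each bear a group, and neither C3 nor O2 does.

The step drawn here, read from left to right, is a hetero-Diels-Alder reaction of a diene with a heterodienophile.

C4-C1 forms and C3-O2 forms, and a ring of six atons closes: C1, C4, C8, C6, C3 and O2. C1-O2 drops to a single bond, C4-C8 drops to a single bond, C6-C3 drops to a single bond, and C8-C6 rises to a double bond. The fluorine stays on C4, which is now a ring carbon joined to C1. The saddle point in question is the exo one, with dimethoxymethyl as the reference group.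

How high is the barrier of this step? High above what: the two molecules far apart, or the pair already sitting together? And how much of the number belongs to the method chosen?

What follows is electronic energy at ωB97M-V/def2-TZVP on geometries from B3LYP-D3(BJ)/def2-SVP in the gas phase, with each barrier counted from the separated molecules, wherever nothing else is named. For this saddle point the calculation has a 22.7 kcal/mol barrier above the separated molecules, in electronic energy at ωB97M-V/def2-TZVP//B3LYP-D3(BJ)/def2-SVP in the gas phase.

Two molecules in a flask can also meet and settle into a complex, and that complex is a second place to start counting. Seen from there, the same saddle point has a 25.1 kcal/mol barrier above the complex of the two partners, in electronic energy at ωB97M-V/def2-TZVP//B3LYP-D3(BJ)/def2-SVP in the gas phase. Now take the two starting points once more with the method that built the geometries. Counted from the complex of the two partners the barrier in electronic energy at B3LYP-D3(BJ)/def2-SVP in the gas phase is 5.2 kcal/mol higher than counted from the separated molecules. Keep basis-set superposition in mind: with a double-zeta basis, partners that sit close use each other's basis functions, so the complex and the saddle point both come out a few kcal/mol too low relative to the separated molecules.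

What happens when the structures stay as they are and only the method changes? On the geometries optimised at B3LYP-D3(BJ)/def2-SVP, the saddle point's and those of the minima on both sides, the barrier in electronic energy above the separated molecules in the gas phase comes to 15.7 kcal/mol at B3LYP-D3(BJ)/def2-SVP, 21.2 kcal/mol at B3LYP-D3(BJ)/def2-TZVP, 18.6 kcal/mol at PBE0-D3(BJ)/def2-TZVP, 23.1 kcal/mol at ωB97X-D/6-311+G(d,p) and 22.7 kcal/mol at ωB97M-V/def2-TZVP.

Each of these can be held against the method that built the geometries. From B3LYP-D3(BJ)/def2-SVP to B3LYP-D3(BJ)/def2-TZVP//B3LYP-D3(BJ)/def2-SVP the barrier, counted from the separated molecules, rises by 5.5 kcal/mol; both barriers are in electronic energy in the gas phase. Likewise, from B3LYP-D3(BJ)/def2-SVP to PBE0-D3(BJ)/def2-TZVP//B3LYP-D3(BJ)/def2-SVP the barrier, counted from the separated molecules, rises by 2.9 kcal/mol; both barriers are in electronic energy in the gas phase. And from B3LYP-D3(BJ)/def2-SVP to ωB97X-D/6-311+G(d,p)//B3LYP-D3(BJ)/def2-SVP the barrier, counted from the separated molecules, rises by 7.4 kcal/mol; both barriers are in electronic energy in the gas phase.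

Where does the step lead, once the ring stands? The step has a reaction energy of -22.4 kcal/mol between the minima at the two ends of the path, in electronic energy at B3LYP-D3(BJ)/def2-SVP in the gas phase. The calculation also has a reaction energy of -25.9 kcal/mol between the minima at the two ends of the path, in electronic energy at ωB97M-V/def2-TZVP//B3LYP-D3(BJ)/def2-SVP in the gas phase.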